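Notes to self on the ring closure `CC(C)(C)[c:2]1o[cH:9][c:4](N)[cH:6]1>>CC(C)(C)[C:2]12O[CH:9]1[C:4](N)=[CH:6]2`. Start with the drawing. The reactant `CC(C)(C)[c:2]1[cH:6][c:4](N)[cH:9]o1` is a five-membered ring holding one oxygen. C2 and C9 are the two carbons bonded to that oxygen. C2 carries the tert-butyl group, C9 carries a hydrogen. C4 sits next to C9 and bears the amino group, and C6, with its hydrogen, links C4 back to C2. In the product `CC(C)(C)[C:2]12[CH:6]=[C:4](N)[CH:9]1O2` the bond C2-C9 forms across the ring. That leaves a three-membered ring of C2, C9 and the oxygen, joined along the new bond to a four-membered ring of C2, C6, C4 and C9. In the drawing C2-C6 drops to a single bond, C4-C6 rises to a double bond and C4-C9 drops to a single bond. Nothing breaks.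

What would one say from the structures alone? The forecaster reasoned that the reactant gives up the stabilisation of its cyclic pi system, and it reasoned that the product packs two small rings onto the same two bridgehead carbons. The product should therefore lie high above the reactant, and the barrier was expected to be very high. The forecaster thought the way back from the bicyclic product would cost little, so the transition state should look like the product. The tert-butyl group was expected to add slightly to the cost. The amino group, in the forecaster's view, would matter little, since it was mistakenly thought to sit away from the reacting centres; in fact it is on C4, which is part of the reacting pi system and next to C9. The forecaster pictured a single motion in which the ring closes, so no intermediate and no second phase were expected.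

Now the calculation, walked from the reactant end. Conventions, so I do not mix things up when I come back to this: what follows is electronic energy at B3LYP-D3(BJ)/def2-SVP in the gas phase wherever nothing else is named, with each barrier counted from the minimum at the reactant end of the path. Also, the bond orders are of Wiberg's kind, in the IAO basis and the charges are IAO charges.

The thing to watch is the gap between the two carbons beside the oxygen. At the top of the profile, 26% into the stretch of the path in which the bonds change, the electronic energy at B3LYP-D3(BJ)/def2-SVP in the gas phase stands at 92.2 kcal/mol above the minimum at the reactant end of the path; C2-C9 is 1.96 Å long (bond order 0.45). The climb itself comes out as a barrier of 92.2 kcal/mol in electronic energy above the minimum at the reactant end of the path at B3LYP-D3(BJ)/def2-SVP in the gas phase. A single-point check on the same geometry puts beside it a barrier of 89.9 kcal/mol in electronic energy above the minimum at the reactant end of the path at ωB97M-V/def2-TZVP//B3LYP-D3(BJ)/def2-SVP in the gas phase. On the height: the blind forecast of 75.0 kcal/mol for the barrier in electronic energy above the minimum at the reactant end of the path at B3LYP-D3(BJ)/def2-SVP in the gas phase was 17.2 kcal/mol too low.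

Where on the path does the saddle point sit? The blind forecast that the transition state would be late does not hold: judged by how far the bond changes have come, the transition state is early.

Next, the far end of the stretch, where the question is how close the cross-ring bond has come to an ordinary single bond and what energy remains stored in the bicycle. There, 96% into the stretch of the path in which the bonds change, the electronic energy at B3LYP-D3(BJ)/def2-SVP in the gas phase stands at 69.9 kcal/mol above the minimum at the reactant end of the path; C2-C9 is 1.56 Å long (bond order 0.90).

As for the course of the path, the blind forecast that the path would run in one stage holds: the path runs in one stage.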